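I have to make two bonds in `C1C[C:2](=[CH2:4])[C:8]1=[CH2:3].c1coc([C:7](c2ccco2)=[S:1])c1>>c1coc([C:7]2(c3ccco3)[CH2:3][C:8]3=[C:2](CC3)[CH2:4][S:1]2)c1`: the new bond C3-C7 and the new bond C4-S1. No pair of atoms comes apart. I read the rest off the drawing. C7-S1 drops to a single bond. C3-C8 drops to a single bond. C2-C4 drops to a single bond. C8-C2 rises to a double bond. Both furan rings stay on C7, and the four-membered ring of the diene stays too. I walk around the new ring: S1, C7, C3, C8, C2, C4, and back to S1. In the product that new ring is six-membered.

The step drawn here, read from left to right, is a hetero-Diels-Alder reaction of a diene with a thiocarbonyl compound.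

Now I fix the structures. The saddle point and the minima on both sides were optimised at B3LYP-D3(BJ)/def2-SVP. Every other level is a single point on those structures. How high is the barrier at the level of the optimisation? What does each other level give for this same saddle point? What reaction energy goes with each?

I need the convention before any number. Unless something else is named, an energy here is an electronic energy at B3LYP-D3(BJ)/def2-SVP in the gas phase and a barrier is counted from the separated molecules.

I start where the structures were found, with a barrier of 7.0 kcal/mol in electronic energy above the separated molecules at B3LYP-D3(BJ)/def2-SVP in the gas phase. Now the single points, one by one. The first brings a barrier of 21.0 kcal/mol in electronic energy above the separated molecules at B3LYP/6-31G(d)//B3LYP-D3(BJ)/def2-SVP in the gas phase. The next brings a barrier of 19.5 kcal/mol in electronic energy above the separated molecules at B3LYP/def2-SVP//B3LYP-D3(BJ)/def2-SVP in the gas phase. I keep going and write down a barrier of 10.3 kcal/mol in electronic energy above the separated molecules at B3LYP-D3(BJ)/def2-TZVP//B3LYP-D3(BJ)/def2-SVP in the gas phase. Then comes a barrier of 3.8 kcal/mol in electronic energy above the separated molecules at PBE0-D3(BJ)/def2-SVP//B3LYP-D3(BJ)/def2-SVP in the gas phase. The list closes with a barrier of 12.2 kcal/mol in electronic energy above the separated molecules at ωB97M-V/def2-TZVP//B3LYP-D3(BJ)/def2-SVP in the gas phase.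

Now the two ends of the step, in the same order. I begin with a reaction energy that comes to -28.3 kcal/mol in electronic energy between the separate, relaxed molecules of the two sides at B3LYP-D3(BJ)/def2-SVP in the gas phase. The first single point brings a reaction energy that comes to -15.9 kcal/mol in electronic energy between the separate, relaxed molecules of the two sides at B3LYP/6-31G(d)//B3LYP-D3(BJ)/def2-SVP in the gas phase. The next brings a reaction energy that comes to -17.5 kcal/mol in electronic energy between the separate, relaxed molecules of the two sides at B3LYP/def2-SVP//B3LYP-D3(BJ)/def2-SVP in the gas phase. I note down a reaction energy that comes to -23.0 kcal/mol in electronic energy between the separate, relaxed molecules of the two sides at B3LYP-D3(BJ)/def2-TZVP//B3LYP-D3(BJ)/def2-SVP in the gas phase. Then comes a reaction energy that comes to -38.8 kcal/mol in electronic energy between the separate, relaxed molecules of the two sides at PBE0-D3(BJ)/def2-SVP//B3LYP-D3(BJ)/def2-SVP in the gas phase. The list closes with a reaction energy that comes to -36.3 kcal/mol in electronic energy between the separate, relaxed molecules of the two sides at ωB97M-V/def2-TZVP//B3LYP-D3(BJ)/def2-SVP in the gas phase.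

Back to the barrier. What separates each single point from the level of the optimisation? I take them in the same order. From B3LYP-D3(BJ)/def2-SVP to B3LYP/6-31G(d)//B3LYP-D3(BJ)/def2-SVP the barrier, counted from the separated molecules, rises by 14.0 kcal/mol; both barriers are in electronic energy in the gas phase. And the dispersion term on its own? At B3LYP-D3(BJ)/def2-SVP, in electronic energy, the D3(BJ) dispersion term lowers the barrier, counted from the separated molecules, by 12.5 kcal/mol. I move on to the next entry. From B3LYP-D3(BJ)/def2-SVP to B3LYP-D3(BJ)/def2-TZVP//B3LYP-D3(BJ)/def2-SVP the barrier, counted from the separated molecules, rises by 3.3 kcal/mol; both barriers are in electronic energy in the gas phase. I take the one after it. From B3LYP-D3(BJ)/def2-SVP to PBE0-D3(BJ)/def2-SVP//B3LYP-D3(BJ)/def2-SVP the barrier, counted from the separated molecules, falls by 3.2 kcal/mol; both barriers are in electronic energy in the gas phase. One entry remains. From B3LYP-D3(BJ)/def2-SVP to ωB97M-V/def2-TZVP//B3LYP-D3(BJ)/def2-SVP the barrier, counted from the separated molecules, rises by 5.2 kcal/mol; both barriers are in electronic energy in the gas phase.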